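How high is the barrier to the one new carbon-carbon bond in this step?

The step as drawn is `[NH+:1](=[C:5](/C)c1ccc(cc1)F)/c1sc(-c2nc(N3CCC[C@@H](O)C3)no2)c(C)n1.C[c:3]1[cH:7]cc[nH:4]1.c1ccc(cc1)OP([O-])(Oc1ccccc1)=O>>n1c(onc1N1CCC[C@@H](O)C1)-c1sc([NH:1][C@@:5](c2ccc(cc2)F)(C)[C@@H:7]2C=C[NH+:4]=[C:3]2C)nc1C.c1ccc(cc1)OP([O-])(Oc1ccccc1)=O`. As drawn, the step is an addition of an indole or pyrrole to an iminium ion, with a phosphate beside both.

Which bonds have to change? One bond forms, C5-C7. C5-N1 falls to a single bond, C7-C3 falls to a single bond, and C3-N4 turns into a double bond. The formal positive charge stands on N1 in the substrate and on N4 in the product. The diphenyl phosphate is drawn the same on both sides.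

What sits on the reacting atoms? C5 bears a methyl group and a fluorophenyl ring, and N1 bears a hydrogen and the thiazole ring. In the pyrrole, C7 bears a hydrogen and stands next to C3, which bears the methyl group and is bonded to N4. In the product C5 carries N1, C7, the methyl group and the fluorophenyl ring.

How close do C5 and C7 come in the transition state? The calculation finds C5-C7 at 2.09 Å in the transition state and a C5-C7 distance of 1.59 Å at the path's end.

What do these changing bonds look like in that same structure? Throughout, GFN2-xTB yielded the bond orders, of Wiberg's kind. C5 carries a C5-C7 bond order of 0.38 in the transition structure and a C5-N1 bond order of 1.24. Within the pyrrole ring, C3 carries a C7-C3 bond order of 1.24 and a C3-N4 bond order of 1.41.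

Now the opening question: how high does the barrier lie? Behind both geometries and energies stands a neural network potential named OrbMol v2. For the energies, numbers mean gas-phase electronic energy, counted from the path's first minimum, save where noted; in that minimum the molecules lie together as a single complex. The computed step has a 15.8 kcal/mol barrier. The path started from one starting conformer.

And what energy separates the two sides of the step? The step carries a reaction energy of 9.2 kcal/mol, from one end of the path to the other, where the products remain together as an ion pair. The potential approximates ωB97M-V with def2-TZVPD. The energy of the saddle point was raised by four tenths of a kcal/mol, to agree with DFT on similar steps.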